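Student: What exactly changes between the two sides of this silane step?

Tutor: Start with the drawing, because the groups on the reacting atoms can be read straight from it: `C/[CH:5]=[CH:9]/[CH2:4][SiH2:6]c1cccnc1>>C[C@@H:5]([CH:9]=[CH2:4])[SiH2:6]c1cccnc1`. As drawn, from left to right, this step is a 1,3-silyl shift of an allylsilane. On the left stands the reactant, a silane. Si6 carries two hydrogens and a pyridine ring, joined through a ring carbon that has one carbon between it and the ring nitrogen. The fourth bond of Si6 goes to C4, a methylene carbon. C4 is bonded to C9, which carries one hydrogen and is double-bonded to C5. C5 bears one hydrogen and a methyl group, and the double bond is drawn trans. On the right stands the product, an allylsilane as well, with silicon on the other end of the three-carbon unit. Si6-C5 is the new bond, and Si6-C4 is lost: silicon passes from C4 to C5. C4-C9 rises to a double bond, and C9-C5 drops to a single bond. C4 ends as a methylene end with two hydrogens. C5 carries silicon, C9, a methyl group and a hydrogen, four different groups, so it is a stereocentre, drawn with one defined configuration. The geometries come from B3LYP-D3(BJ)/def2-SVP and stay the same at both levels; the energies are electronic, in the gas phase; each reaction energy is taken between the reactant and the product, each at its lowest located minimum. At B3LYP/def2-SVP this step's reaction energy is 4.2 kcal/mol; at B3LYP-D3(BJ)/def2-SVP it is 4.0 kcal/mol: a shift of -0.2 kcal/mol. Among the 227 steps counted for this class, shifts run from -2.8 kcal/mol to -0.7 kcal/mol in eight cases of ten, with a median of -2.0 kcal/mol; this step is among those counted and lies over that span. On a further step of the class, take 2.0 kcal/mol off the value at B3LYP/def2-SVP, and the result estimates that step's reaction energy at B3LYP-D3(BJ)/def2-SVP, usually to within 1.3 kcal/mol, as far as that span reaches from the median; the margin is on the shift between the two levels alone, not on how accurate either level is. This step by the rule: 4.2 kcal/mol less 2.0 kcal/mol comes to 2.2 kcal/mol, where B3LYP-D3(BJ)/def2-SVP gives 4.0 kcal/mol; the two values lie 1.8 kcal/mol apart, outside the margin.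

How often such an estimate holds was counted on some computed cases of the class; for further cases it may hold less often.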